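A: The step as drawn: `C1CC[C@H]2C[N:3]([CH2:4][C@@]2(c2ccccc2)C1)C.c12ccccc1C([N:5](C2=O)[O:1])=O>>C1[N:3]([CH:4][C@@]2([C@H]1CCCC2)c1ccccc1)C.[N:5]1([OH:1])C(=O)c2ccccc2C1=O`. The forecaster reasoned that the electrophilic oxyl radical on O1 would abstract H4 from C4, the ring methylene next to the amine nitrogen N3. In kind, the step is a hydrogen atom transfer to the phthalimide N-oxyl radical.

B: What should the C4-H4 bond be like?

A: The forecaster reasoned that the nitrogen lone pair would stabilise the new carbon radical. That should make the C4-H4 bond fairly weak.

B: And the bond forming at O1?

A: The forecaster judged the new oxygen-hydrogen bond to be of similar strength. The step should then be close to thermoneutral.

B: What shape of transition state would go with that?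

A: The forecaster expected a nearly symmetric transition state. It expected H4 to stand almost centrally between C4 and O1, with the two partial bonds close in length.

B: And the height of the barrier?

A: Polar effects should help considerably. The forecaster argued that charge transfer from N3 toward the electron-poor oxyl would lower the barrier. The lone pair on N3 would have to align with the breaking bond. The forecaster thought the flexible five-membered ring would allow that reasonably well.

B: What about the step from electronic to free energy?

A: Loss of the stretching zero-point energy should lower the barrier, while tightening of the soft modes should raise the free energy.

B: What stands behind the calculated values?

A: Both geometries and energies stem from a neural network potential named OrbMol v2. The potential stands in for ωB97M-V/def2-TZVPD. Every electronic energy includes a correction from a small network trained on like steps at the potential's target DFT level. Numbers mean gas-phase free energy (low modes after Grimme, 298 K, 1 atm), counted from the partners' complex.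

B: How high is the barrier, then?

A: The calculation arrives at a 9.9 kcal/mol barrier. The blind guess of 9.0 kcal/mol for the barrier lies 0.9 kcal/mol under the calculated value. The start is one located arrangement of the partners, in one conformer, which need not be the lowest.

B: And the energy of the whole step?

A: This step carries a reaction energy of 3.2 kcal/mol, from one end of the path to the other, the products staying together as one complex. At this level, and from complex to complex, the step lies uphill of the forecaster's near-thermoneutral guess.

B: Now the geometry. What happens around N3-C4 and N5-O1?

A: The computed structures have N3-C4 at 1.45 Å in the path's first minimum, an N3-C4 distance of 1.39 Å in the transition state and an N3-C4 distance of 1.38 Å at the path's product end. On the oxyl side stand an N5-O1 distance of 1.25 Å in the path's first minimum, an N5-O1 distance of 1.32 Å in the transition structure and an N5-O1 distance of 1.36 Å at the product end of the path.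

B: And the breaking bond?

A: Here the computation finds C4-H4 measuring 1.10 Å at the reactant end and a C4-H4 distance of 1.27 Å at the saddle point. The guess of 1.26 Å for C4-H4 is 0.01 Å shorter than the calculated value.

B: Which leaves the bond to oxygen.

A: For that bond the optimised structures give an H4-O1 separation of 1.00 Å at the product end and an H4-O1 distance of 1.35 Å in the transition state. The guess of 1.27 Å for H4-O1 is 0.08 Å shorter than the calculated value. The correction enters the electronic energy only, and the thermal terms are the potential's own.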